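`Fc1ccccc1[CH2:1][OH:7].C/[CH:6]=[N:4]/C`

The alcohol carbon C1 carries an ortho-fluorophenyl ring, the oxygen O7 and two hydrogens, one of them H1, and O7 carries H7, while the imine carbon C6 carries a methyl group and one hydrogen and is double-bonded to N4, which carries a methyl group of its own: `Fc1ccccc1[CH2:1][OH:7].C/[CH:6]=[N:4]/C>>Fc1ccccc1[CH:1]=[O:7].C[CH2:6][NH:4]C`. As drawn, from left to right, this step is an uncatalysed transfer of two hydrogens from an alcohol to an imine.

The alcohol is `[OH:7][CH2:1]c1ccccc1F`, ortho-fluorobenzyl alcohol, a primary alcohol. Its carbon C1 stands directly on the benzene ring, and the fluorine is on the neighbouring ring carbon. The imine is `C/[CH:6]=[N:4]/C`, with a methyl group on each end of its double bond. As drawn, N4 bears no hydrogen and C6 bears one. The fluorine and the ring atoms stand outside the list of bonds that change.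

H1 is a hydrogen on carbon, and it passes from carbon to carbon: the H1-C1 bond breaks and the H1-C6 bond forms. H7 is the hydrogen on oxygen, and it passes from oxygen to nitrogen: the O7-H7 bond breaks and the H7-N4 bond forms. C1-O7 rises to a double bond, and C6-N4 drops to a single bond. The products are `[O:7]=[CH:1]c1ccccc1F`, an aldehyde whose carbon C1 keeps the ring and one hydrogen, and `C[CH2:6][NH:4]C`, a secondary amine in which C6 is now a methylene carbon and N4 bears the former H7.

Barriers from the separated molecules, in electronic energy, in the gas phase, on geometries optimised at B3LYP-D3(BJ)/def2-SVP. +10.4 kcal/mol: by so much this step's barrier moves from B3LYP-D3(BJ)/def2-SVP, 15.6 kcal/mol, to ωB97M-V/def2-TZVP, 26.0 kcal/mol. That move has a median of +10.7 kcal/mol in its class (62 steps computed alike) and runs from +10.3 kcal/mol to +12.0 kcal/mol in eight of ten: this step lies inside that span. Add the class's median to a barrier at B3LYP-D3(BJ)/def2-SVP: in eight of ten or more of these steps the sum lay within 1.3 kcal/mol of the barrier at ωB97M-V/def2-TZVP; on a next step of the class allow for as much. This step's own sum, 26.3 kcal/mol, misses its barrier at ωB97M-V/def2-TZVP by 0.3 kcal/mol: within the allowance; with nothing added the two barriers lie 10.4 kcal/mol apart; this step is one of the 62 steps counted.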